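Start with the forecaster's first glance at the drawn reaction, `C[S:4]Cc1ccc(Cl)cc1.CC(=O)[CH2:7][Br:5]>>CC(=O)[CH2:7][S@@+:4](C)Cc1ccc(Cl)cc1.[Br-:5]`. The forecaster pictured the sulfur coming in on C7 from the side opposite the bromine. As drawn, from left to right, this step is a bimolecular alkylation of a sulfide by an alkyl halide to a sulfonium salt. Partner A is `C[S:4]Cc1ccc(Cl)cc1`, which bears S4, and partner B is `CC(=O)[CH2:7][Br:5]`, which bears Br5 and C7. Now read the structures with me. S4 carries a methyl group and a benzyl group with a chlorine on its ring. C7 is a methylene carbon between Br5 and the carbonyl carbon. S4-C7 forms and C7-Br5 breaks.

What can you say about the height of the barrier from the drawing alone? The forecaster reasoned that the carbonyl next to C7 should make this carbon a good electrophile and lower the barrier relative to a simple primary alkyl bromide. Bromide was thought to be a soft leaving group well matched to a soft sulfur. The chlorine on the ring should cost the sulfur some nucleophilicity, but the forecaster judged that sulfur would remain an adequate nucleophile. The polar continuum should stabilize the partly charged transition state and the charge-separated product, and that should help to hold the barrier down. All of this went into one figure that the forecaster expected for the barrier above the separated molecules.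

And the geometry of the saddle point? The forecaster expected the carbon-bromine bond to be stretched appreciably from its normal length. It expected the forming sulfur-carbon bond to be still long. The forecaster reasoned that charge separation would develop along the path and, mistakenly, that the sulfur-carbon bond would be the weaker, longer bond being made (a sulfur-carbon bond is normally shorter than a carbon-bromine bond, and of similar strength), so it expected a central transition state.

Now turn to the calculation, and take the breaking bond to begin with. Along the computed path you meet a C7-Br5 distance of 1.99 Å at the reactant end of the path, and then a C7-Br5 distance of 2.51 Å at the transition state. The forecast of 2.50 Å for C7-Br5 was 0.01 Å too short, which counts as a hit. What about the new bond? The optimised structure has an S4-C7 distance of 2.43 Å. The forecast of 2.40 Å for S4-C7 was 0.03 Å too short, which counts as a hit. At the other end of the path you find an S4-C7 distance of 1.81 Å at the product end of the path. Back at the saddle point, the three reacting atoms span an angle S4-C7-Br5 of 174° at the transition state.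

Next comes the bonding itself. The bond orders are of Wiberg's kind, in the IAO basis and the charges are IAO charges. How far have the two bonds come? The saddle point carries a bond order of 0.40 for S4-C7 at the transition state and a bond order of 0.42 for C7-Br5. S4-C7 has covered 41% of the way to its product bond order, and C7-Br5 has covered 57% of the way to its product bond order. The two forming and breaking bonds have made 49% of their change in bond order on average, with a synchronicity of 0.83 at the transition state. How many stages do you count? The path has a single stage. As for the place of the saddle point on that path, the blind forecast that the transition state would be central holds: this is a central transition state.

Where does the electron density go? Follow the atoms one at a time. S4 goes from 0.07 e on S4 at the reactant end of the path to 0.34 e on S4 at the transition state. C7 goes from -0.30 e on C7 at the reactant end of the path to -0.21 e on C7 at the transition state. Br5 goes from -0.09 e on Br5 at the reactant end of the path to -0.57 e on Br5 at the transition state. Now count by molecule: partner A has given up 0.42 e of charge at the transition state, and partner B has taken up 0.42 e of charge at the transition state.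

That brings you to the energies. Energies are given in electronic energy with zero-point energy at B3LYP-D3(BJ)/ma-def2-SVP (with p functions on hydrogen) in a conductor-like polarizable continuum model of acetonitrile, unless something else is named, and a barrier is counted from the separated molecules; the geometries were optimised in that medium too. Which pair of frontier orbitals faces the step? The gap from the HOMO of partner A to the LUMO of partner B at B3LYP-D3(BJ)/ma-def2-SVP (with p functions on hydrogen), 4.4 eV, is smaller than the gap from the HOMO of partner B to the LUMO of partner A at B3LYP-D3(BJ)/ma-def2-SVP (with p functions on hydrogen), 6.5 eV. And where does the step end? The two sides are separated by a reaction energy in electronic energy with zero-point energy between the separate, relaxed molecules of the two sides at B3LYP-D3(BJ)/ma-def2-SVP (with p functions on hydrogen) in a conductor-like polarizable continuum model of acetonitrile that comes to -8.7 kcal/mol.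

Last comes the climb itself, and here you should look at several levels on the same structures. One single-point treatment gives a barrier of 7.9 kcal/mol in electronic energy with zero-point energy above the separated molecules at B3LYP-D3(BJ)/def2-TZVP//B3LYP-D3(BJ)/ma-def2-SVP (with p functions on hydrogen) in a conductor-like polarizable continuum model of acetonitrile. A second gives a barrier of 14.7 kcal/mol in electronic energy with zero-point energy above the separated molecules at M06-2X/def2-TZVP//B3LYP-D3(BJ)/ma-def2-SVP (with p functions on hydrogen) in a conductor-like polarizable continuum model of acetonitrile. A third gives a barrier of 15.6 kcal/mol in electronic energy with zero-point energy above the separated molecules at ωB97M-V/def2-TZVP//B3LYP-D3(BJ)/ma-def2-SVP (with p functions on hydrogen) in a conductor-like polarizable continuum model of acetonitrile. The optimised structures themselves carry a barrier of 7.5 kcal/mol in electronic energy with zero-point energy above the separated molecules at B3LYP-D3(BJ)/ma-def2-SVP (with p functions on hydrogen) in a conductor-like polarizable continuum model of acetonitrile. The blind forecast of 16.0 kcal/mol for the barrier in electronic energy with zero-point energy above the separated molecules at B3LYP-D3(BJ)/ma-def2-SVP (with p functions on hydrogen) in a conductor-like polarizable continuum model of acetonitrile was 8.5 kcal/mol too high.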